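Two bonds change in `c1(ccc(cc1)/C=C1\Cc2ccccc2C1=O)C[N:7](CC)CC.[CH3:2][Br:4]>>[CH3:2][N+:7](CC)(CC)Cc1ccc(/C=C2/C(=O)c3ccccc3C2)cc1.[Br-:4]`: N7-C2 forms and C2-Br4 breaks. In the substrate, N7 carries two ethyl groups and a methylene group attached to a benzene ring. C2 is the methyl carbon of the bromomethane, bonded to Br4. In the product, N7 carries four carbon groups and a formal positive charge, and Br4 stands alone as bromide. The remainder of the substrate is drawn alike on both sides: a carbon-carbon double bond joins the benzene ring to a five-membered ketone ring, which is fused to a second benzene ring. The change drawn is a halide displacement at carbon by a tertiary amine. How high is the barrier of this step? How far does that number move with the kind of energy, and how far with the zero of the count?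

Throughout, gas-phase electronic energy is meant, measured from the separate molecules, unless noted. Energies and coordinates were obtained with the neural network potential OrbMol v2. For this saddle point the calculation returns a 23.4 kcal/mol barrier in electronic energy above the isolated molecules. The path started from one initial conformer.

What happens to this number when the bare electronic energy gives way to a thermal quantity? In the treatment of low modes after Grimme, the entropy of each vibration lies between that of a harmonic oscillator and that of a free rotor, and the softer the vibration, the closer it lies to the rotor, while zero-point energy and enthalpy stay harmonic. Free energy (Grimme's treatment of low modes, 1 atm and 298 K) instead of electronic energy raises the barrier from the isolated molecules by 14.4 kcal/mol. The saddle point then stands at a 37.8 kcal/mol barrier in free energy above the separate molecules.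

From where is the barrier counted? The substrate and the bromomethane are two partners, and they offer two zeros: one with the molecules apart, and one with the two joined as a pair at a minimum of their own. The electronic barrier is 5.4 kcal/mol higher from the two partners' complex than from the separate molecules. The saddle point carries a 28.8 kcal/mol barrier in electronic energy above the complex of both partners. The free-energy counterpart is a 31.3 kcal/mol barrier in free energy above the partners' complex. The potential imitates ωB97M-V with def2-TZVPD.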